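`C[CH:3]=[N+:8]=[N-:9].C[Si](C)(C)CC[C:2]#[CH:1]`

Which of all these numbers is the barrier of this step?

Look at the ring of five atoms in which the bonds change, C3, N8, N9, C2 and C1, in the reaction as drawn: `C[CH:3]=[N+:8]=[N-:9].C[Si](C)(C)CC[C:2]#[CH:1]>>C[Si](C)(C)CC[C:2]1=[CH:1][C@H:3](C)[N:8]=[N:9]1`. As drawn, from left to right, this step is a 1,3-dipolar cycloaddition of a diazo compound to an alkyne. Now read the two partners atom by atom. C3 carries a methyl group and one hydrogen, and it is bonded to N8, which in turn is bonded to the terminal N9. C1 is the end carbon of the triple bond, and C2 bears the chain that ends in the trimethylsilyl group. The new bond C3-C1 forms at one side of the ring, and the new bond N9-C2 forms at the other. C1-C2 drops to a double bond, C3-N8 drops to a single bond, and C3 ends up as a ring carbon with four single bonds.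

Two questions are open. How high is the saddle point above the two molecules, and how does that height read in each kind of energy? And where does the step lead?

Let us fix the convention: unless something else is named, barriers are counted from the separated molecules and given in electronic energy, in the gas phase, at ωB97M-V/def2-TZVP//B3LYP-D3(BJ)/def2-SVP. On that footing the step has a barrier of 14.4 kcal/mol in electronic energy above the separated molecules at ωB97M-V/def2-TZVP//B3LYP-D3(BJ)/def2-SVP in the gas phase.

Now walk through the kinds of energy one at a time. Zero-point energy comes in at the next rung, where the step has a barrier of 15.7 kcal/mol in electronic energy with zero-point energy above the separated molecules at ωB97M-V/def2-TZVP//B3LYP-D3(BJ)/def2-SVP in the gas phase. Enthalpy is the rung after that, with a barrier of 15.1 kcal/mol in enthalpy above the separated molecules at ωB97M-V/def2-TZVP//B3LYP-D3(BJ)/def2-SVP in the gas phase. Beside it, at B3LYP-D3(BJ)/def2-SVP in the gas phase, enthalpy in place of electronic energy moves the barrier, counted from the separated molecules, by 0.7 kcal/mol: the two values count as about the same.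

Free energy comes next, and the harmonic treatment gives a barrier of 29.0 kcal/mol in free energy (harmonic, 1 atm) above the separated molecules at ωB97M-V/def2-TZVP//B3LYP-D3(BJ)/def2-SVP in the gas phase. The same step in shift form reads like this: at B3LYP-D3(BJ)/def2-SVP in the gas phase, free energy (harmonic, 1 atm) in place of electronic energy raises the barrier, counted from the separated molecules, by 14.6 kcal/mol.

The treatment of low modes after Grimme places each vibration's entropy between that of a harmonic oscillator and that of a free rotor, nearer the rotor the softer the vibration, and it leaves zero-point energy and enthalpy harmonic. With that treatment the step has a barrier of 29.3 kcal/mol in free energy (low modes after Grimme, 1 atm) above the separated molecules at ωB97M-V/def2-TZVP//B3LYP-D3(BJ)/def2-SVP in the gas phase.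

The standard state is the remaining choice. The harmonic treatment then gives a barrier of 27.1 kcal/mol in free energy (harmonic, 1 M) above the separated molecules at ωB97M-V/def2-TZVP//B3LYP-D3(BJ)/def2-SVP in the gas phase. The treatment of low modes after Grimme gives a barrier of 27.4 kcal/mol in free energy (low modes after Grimme, 1 M) above the separated molecules at ωB97M-V/def2-TZVP//B3LYP-D3(BJ)/def2-SVP in the gas phase.

Finally, look at where the path ends. The step has a -52.9 kcal/mol reaction energy in electronic energy between the minima at the two ends of the path at B3LYP-D3(BJ)/def2-SVP in the gas phase. It has a -56.2 kcal/mol reaction energy in electronic energy between the minima at the two ends of the path at ωB97M-V/def2-TZVP//B3LYP-D3(BJ)/def2-SVP in the gas phase.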